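Which bonds have to be made and broken in `C[Se@@:3](=[O:9])[C@H:7]1CC[CH2:8]1>>C[Se:3][OH:9].C1C[CH:8]=[CH:7]1`?

As drawn, from left to right, this step is a selenoxide syn elimination.

One bond is new on the product side: H8-O9 forms. Two are gone: H8-C8 breaks and C7-Se3 breaks. Between the two ring carbons, C8-C7 rises to a double bond.

What is on the left? A single molecule, `C[Se@@](=O)C1CCC1`, a cyclobutane ring with a selenium atom, Se3, on its carbon C7. The oxygen O9 is drawn doubly bonded to Se3, and Se3 is drawn as a stereocentre. The neighbouring ring carbon C8 holds H8, one of its two hydrogens.

What is on the right? Two molecules. The first, `C[Se:3][OH:9]`, is a selenenic acid, in which the selenium-oxygen bond is drawn single and a methyl group sits on Se3. The second, `C1=CCC1`, is cyclobutene. Neither product has a stereocentre.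

In this class one molecule becomes two; both reaction energies are differences between the separate, relaxed molecules of the two sides, product side less reactant side; energies, geometries and harmonic frequencies alike come from B3LYP-D3(BJ)/def2-SVP, gas phase.

This step's reaction energy is 8.7 kcal/mol in electronic energy and 6.1 kcal/mol with zero-point energy: a correction of -2.6 kcal/mol.

Zero-point energy is what vibrations hold even at absolute zero; two molecules made from one have fewer vibrations together than the one had.

Over 8,144 computed steps of every class in which one molecule becomes two (up to 24 non-hydrogen atoms), the median of the corrections is -3.8 kcal/mol and four in five fall between -5.0 kcal/mol and -2.4 kcal/mol; without a class to go by, the estimate is the electronic reaction energy less 3.8 kcal/mol, give or take 1.4 kcal/mol.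

Set apart as this class, 106 counted steps show a median correction of -2.3 kcal/mol, with -2.7 kcal/mol to -1.9 kcal/mol for four in five; the step told here stands inside that range.

Knowing the class sharpens the estimate: take 2.3 kcal/mol off the electronic reaction energy of a further step to reach the one with zero-point energy, margin 0.4 kcal/mol, that range's farthest reach from its median; both margins are on the correction between the two kinds of energy, neither on the level's own error.

The coarser rule, worked on this step, gives 4.9 kcal/mol where the calculation has 6.1 kcal/mol: 1.2 kcal/mol apart, inside the coarser rule's margin of 1.4 kcal/mol.

The class's rule yields 8.7 kcal/mol less 2.3 kcal/mol, that is 6.4 kcal/mol, and leaves 0.3 kcal/mol to the computed 6.1 kcal/mol: inside the class's margin of 0.4 kcal/mol; on this step the class's rule is the closer of the two.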